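`C=C/[CH:6]=[N+:4](/C)[O-:3].FC(F)(F)[C:5]#[N:1]`

Let us put the ring on the board: the reacting atoms form a ring of five, C6, N4, O3, C5 and N1, in that order around the ring. The step as drawn is `C=C/[CH:6]=[N+:4](/C)[O-:3].FC(F)(F)[C:5]#[N:1]>>C=C[C@@H:6]1[N:4](C)[O:3][C:5](C(F)(F)F)=[N:1]1`. As drawn, from left to right, this step is a 1,3-dipolar cycloaddition of a nitrone to a nitrile.

Take the left-hand molecule, `C=C/[CH:6]=[N+:4](/C)[O-:3]`. C6 is double-bonded to N4 and carries a hydrogen and a carbon-carbon double bond. N4 carries the methyl group and a positive formal charge, and O3 carries a negative formal charge. This molecule brings three ring atoms: C6, N4 and O3. The right-hand molecule, `FC(F)(F)[C:5]#[N:1]`, brings the other two: C5 and N1 are joined by a triple bond, and C5 carries the trifluoromethyl group.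

Across the arrow, two bonds form: C6-N1 and O3-C5. The outer atoms of the three-atom unit, C6 and O3, are the ones that take up these new bonds. The product, `C=C[C@H:6]1[N:1]=[C:5](C(F)(F)F)[O:3][N:4]1C`, has C6-N4 as a single bond and N1-C5 as a double bond, and N4-O3 is drawn single on both sides of the arrow. The carbon-carbon double bond stands outside the new ring, on C6, which is now a stereocentre. N4 keeps its methyl group, C5 keeps its trifluoromethyl group, and the formal charges on N4 and O3 are gone.

We need two conventions on the board. Unless something else is named, an energy here is an electronic energy at B3LYP-D3(BJ)/def2-SVP in the gas phase, and a barrier is counted from the complex of the two partners. By bond order is meant the Wiberg bond order in the IAO basis, by charge the IAO charge.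

We look at the pair C6 and N1 and at the pair O3 and C5. 2% into the stretch of the path in which the bonds change, the electronic energy at B3LYP-D3(BJ)/def2-SVP in the gas phase stands at 3.8 kcal/mol above the complex of the two partners; C6-N1 is 2.71 Å long (bond order 0.04), O3-C5 is 2.29 Å long (0.11).

Where does the transition state lie? The transition state lies at 53% of the stretch of the path in which the bonds change.

How high does it stand? The calculation arrives at a barrier of 14.9 kcal/mol in electronic energy above the complex of the two partners at B3LYP-D3(BJ)/def2-SVP in the gas phase. Beside it stands a barrier of 14.2 kcal/mol in electronic energy above the complex of the two partners at ωB97M-V/def2-TZVP//B3LYP-D3(BJ)/def2-SVP in the gas phase.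

How far have the bonds come there? Judged by how far the bond changes have come at the transition state, 41% on average (under 40% early, over 60% late), the transition state is central; the per cent of the stretch says where it lies on the way, which is another measure. Along the path the bonds change in one stage.

We return to the same two pairs of atoms, C6 with N1 and O3 with C5. 49% into the stretch of the path in which the bonds change, the electronic energy at B3LYP-D3(BJ)/def2-SVP in the gas phase stands at 14.8 kcal/mol above the complex of the two partners; C6-N1 is 2.25 Å long (bond order 0.27), O3-C5 is 1.75 Å long (0.50).

The point at 49% of that stretch is not the path's end: its energy stands 29.7 kcal/mol above the minimum at the product end of the path. For the step as drawn, the calculation finds a reaction energy in electronic energy between the minima at the two ends of the path at B3LYP-D3(BJ)/def2-SVP in the gas phase that comes to -14.9 kcal/mol.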